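`[CH:3]#[N+:2][CH2-:9].CC[C:1](C(=O)OC)=[CH2:7]`

Two bonds have to be made, and both run between the two molecules: C3-C7 forms between the hydrogen-bearing end of the ylide and the methylene end of the alkene, and C9-C1 forms between the methylene end of the ylide and the substituted carbon of the alkene. In the same step, the C7-C1 double bond drops to a single bond. The whole change, with its atoms labelled, is `[CH:3]#[N+:2][CH2-:9].CC[C:1](C(=O)OC)=[CH2:7]>>CC[C@@:1]1(C(=O)OC)[CH2:9][N:2]=[CH:3][CH2:7]1`.

One partner is the ylide `[CH:3]#[N+:2][CH2-:9]`, a chain of three heavy atoms that carries nothing but hydrogen as substituents. C3 is the carbon end, with one hydrogen. N2 is the central atom, with a formal positive charge. C9 is the methylene end, with a formal negative charge. The link between the carbon end and the nitrogen is drawn as a triple bond.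

The other partner is the alkene `CC[C:1](C(=O)OC)=[CH2:7]`. C7 is an unsubstituted methylene end. C1 carries two groups, an ethyl group and a methyl ester group, and it has no hydrogen.

The product is `CC[C@]1(C(=O)OC)CC=NC1`, a five-membered ring of four carbons and one nitrogen. In its labelled form, `CC[C@@:1]1(C(=O)OC)[CH2:9][N:2]=[CH:3][CH2:7]1`, the ring runs from C1 to C9, on to N2, on to C3, on to C7 and back to C1. The triple link of the ylide appears in the ring as a carbon-nitrogen double bond, which makes the product a cyclic imine. C3 keeps its one hydrogen, and C7 and C9 are both ring methylene groups, one on each side of C1. The ethyl group and the methyl ester group both stay on C1, which is now a ring carbon with four carbon neighbours and is drawn as a stereocentre. No other ring atom bears a substituent.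

For this reaction's class there is a card, counted over 30 reactions that we computed ourselves; as drawn, each is a 1,3-dipolar cycloaddition of a nitrile ylide to an alkene, and each has a path that joins its two ends; all of them are computed here along the path that bonds the substituted carbon of the alkene to the ylide carbon of the dipole, and pair a nitrile ylide with a 1,1-disubstituted alkene or a monosubstituted alkene. A barrier counts from the separated molecules; all energies are electronic, at ωB97M-V/def2-TZVP//B3LYP-D3(BJ)/def2-SVP in the gas phase. The card's barriers have a median of 5.5 kcal/mol; eight of ten lie between -1.1 kcal/mol and 11.5 kcal/mol. The card's test on itself: each member is left out in turn and given the median of the others; the mean absolute error is 4.8 kcal/mol, and 17% of the estimates lie within two kcal/mol. The card's estimate for this reaction, made without it, comes to 6.0 kcal/mol. Its calculated barrier is 2.4 kcal/mol. That lies inside the span of the card's middle eight tenths. The estimate came out 3.6 kcal/mol too high, a miss smaller than the card's mean error of 4.8 kcal/mol. At the saddle point, for C3-C7 the card's middle eight tenths run from 2.30 Å to 2.39 Å, the card's estimate is 2.34 Å, the calculated length 2.30 Å; for C9-C1 the card's middle eight tenths run from 2.47 Å to 2.79 Å, the card's estimate is 2.57 Å, the calculated length 2.69 Å. As judged by how far its bonds have changed, the saddle point is early.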